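In `[BH3-:6][NH3+:9].C/[CH:2]=[N:4]/c1ccc(Cl)cc1>>[BH2:6][NH2:9].C[CH2:2][NH:4]c1ccc(Cl)cc1`, H9-N4 forms, H6-C2 forms, H9-N9 breaks and B6-H6 breaks. The step drawn here, read from left to right, is a transfer of two hydrogens from an amine borane to an imine. One reactant, `[BH3-:6][NH3+:9]`, is ammonia borane: B6 bears three hydrogens, H6 among them, and a formal negative charge, while N9 bears three hydrogens, H9 among them, and a formal positive charge. The other reactant, `C/[CH:2]=[N:4]/c1ccc(Cl)cc1`, is an imine. Its C2 bears a methyl group and one hydrogen, and its N4 bears a phenyl ring with a chlorine atom para to N4. H6 passes from B6 to C2, and H9 passes from N9 to N4. C2-N4 drops to a single bond. One product, `[BH2:6][NH2:9]`, is aminoborane, with two hydrogens on B6, two hydrogens on N9, and both atoms formally uncharged. The other product, `C[CH2:2][NH:4]c1ccc(Cl)cc1`, is an amine in which C2 is a methylene carbon between the methyl group and N4, and N4 bears the former H9, C2 and the chlorophenyl ring. No structure was relaxed in a solvent model: each such model acts on the gas-phase geometries as they are; all barriers rest on electronic energies from B3LYP-D3(BJ)/def2-SVP; as its zero a barrier has the separated molecules. This step's barrier stands at 3.1 kcal/mol in the gas phase and at 12.3 kcal/mol in a conductor-like polarizable continuum model of acetonitrile, a shift of +9.2 kcal/mol with the change of medium. Taking the 117 counted steps of the class together, the shifts centre on a median of +9.4 kcal/mol, with eight of ten inside +6.9 kcal/mol to +11.1 kcal/mol; this step is one of the counted; it lies within that span. As for a further step of this class, the estimate of the barrier in the conductor-like model of acetonitrile is the value in the gas phase plus 9.4 kcal/mol; that estimate has a margin of 2.5 kcal/mol, the farthest that the span runs from its median; that margin is on the change of medium alone. For the step at hand, 3.1 kcal/mol plus 9.4 kcal/mol gives 12.5 kcal/mol; in the conductor-like model of acetonitrile the calculation finds 12.3 kcal/mol; the gap, 0.2 kcal/mol, lies inside the margin; the barrier in the gas phase, left as it is, lies 9.2 kcal/mol from the value computed in the conductor-like model of acetonitrile. With the geometries unchanged, a better level, ωB97M-V/def2-TZVP, gives this step a gas-phase barrier of 11.3 kcal/mol.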